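Groups at the reacting atoms, read off the drawing `CO[B:9](OC)[CH2:2][C:8]#[CH:1].CC(C)[CH:4]=[O:6]>>CO[B:9](OC)[O:6][C@@H:4](C(C)C)[CH:1]=[C:8]=[CH2:2]`: boron B9 carries two methoxy groups and the methylene carbon C2, C2 is joined to the alkyne carbon C8, and C1, the far end of the alkyne, carries one hydrogen. As drawn, from left to right, this step is a propargylboration of an aldehyde, in which the far end of the triple bond takes the carbonyl carbon over a ring of six. The left side holds two molecules: the boron compound `[CH:1]#[C:8][CH2:2][B:9](OC)OC` and the aldehyde `CC(C)[CH:4]=[O:6]`, whose carbonyl carbon C4 carries one hydrogen and an isopropyl group, with O6 as the carbonyl oxygen. The right side is one molecule, `[CH2:2]=[C:8]=[CH:1][C@@H:4]([O:6][B:9](OC)OC)C(C)C`. Two bonds are new there: C1-C4 forms, joining the alkyne end to the aldehyde carbon, and B9-O6 forms. C2-B9 breaks: B9 passes from C2 to O6, and with three oxygens on boron the product is a borate ester. O6-C4 drops to a single bond. C8-C2 rises to a double bond. C1-C8, triple on the left, is double on the right, and C1, C8 and C2 make up an allene with C2 as its methylene end. C4 bears four different groups on the right, namely hydrogen, the isopropyl group, O6 and C1, and the product is drawn with one configuration at that carbon. The geometries come from B3LYP-D3(BJ)/def2-SVP and stay the same at both levels; the comparison is of electronic energies in the gas phase; each reaction energy is taken between the separate, relaxed molecules of the two sides. From B3LYP-D3(BJ)/def2-SVP to ωB97M-V/def2-TZVP this step's reaction energy goes from -48.0 kcal/mol to -44.2 kcal/mol: a shift of +3.8 kcal/mol. For this class (34 counted steps), the shift has its median at +3.8 kcal/mol; +2.9 kcal/mol to +4.7 kcal/mol holds eight of ten; among those counted, this step lies inside that span. With a further step of this class in hand, the class's rule gives that step's reaction energy at ωB97M-V/def2-TZVP as the one at B3LYP-D3(BJ)/def2-SVP plus 3.8 kcal/mol, give or take 0.9 kcal/mol (how far that span reaches from its median); such a margin covers the move from one level to the other and says nothing of the error left at the second. On this step -48.0 kcal/mol plus 3.8 kcal/mol gives -44.2 kcal/mol, which is the value computed at ωB97M-V/def2-TZVP to the tenth.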